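For `FC(F)(F)Oc1ccccc1[C:8]1=[CH:2][C:9](=[O:5])[C:10](=[O:7])[O:4]1>>FC(F)(F)Oc1ccccc1[C:8]([CH:2]=[C:9]=[O:5])=[O:4].[C-:10]#[O+:7]`, which bonds change, in what sequence, and how high is the barrier?

The reactant is a five-membered ring with two neighbouring carbonyl groups. C10 carries O7 and is bonded to the ring oxygen O4 and to C9. C9 carries O5, and C2, which bears one hydrogen, links C9 to C8. C8 carries the aryl ring with its trifluoromethoxy group and is bonded to O4. O4-C10 and C10-C9 break, and C10 leaves with O7. In the open chain that stays behind, O4-C8 rises to a double bond, C9-C2 rises to a double bond, and C2-C8 drops to a single bond; in the fragment that leaves, C10-O7 rises to a triple bond. The step drawn here, read from left to right, is a loss of carbon monoxide from a furan-2,3-dione to an alpha-oxoketene.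

From the structures one would expect O4-C10 to stretch first, with C10-C9 giving way only once the ketene had begun to form. The forecaster reasoned that stretching O4-C10 would spread negative charge from O4 across the ring. It expected C10 to gain acylium character from O7. The forecaster thought that heterolysis of C10-C9 would put charge on an acyl carbon next to the ketone, a poor arrangement. That sequence should make the path run in two stages through one saddle point. The forecaster judged that the transition state would be central. The forecaster reasoned that the aryl group on C8 would conjugate with the developing ketene and lower the barrier somewhat.

Now the path, from the reactant end onward. In the calculation, energies are given in electronic energy at B3LYP-D3(BJ)/def2-SVP in the gas phase, unless something else is named, and a barrier is counted from the minimum at the reactant end of the path. Here by bond order is meant the Wiberg bond order in the IAO basis.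

Where does the transition state lie? The transition state lies at 47% of the stretch of the path in which the bonds change. The two bonds to watch are O4-C10 and C10-C9: 47% into the stretch of the path in which the bonds change, the electronic energy at B3LYP-D3(BJ)/def2-SVP in the gas phase stands at 28.8 kcal/mol above the minimum at the reactant end of the path; O4-C10 is 2.06 Å long (bond order 0.25), C10-C9 is 2.06 Å long (0.37). For the climb to this saddle point, the calculation gives a barrier in electronic energy above the minimum at the reactant end of the path at ωB97M-V/def2-TZVP//B3LYP-D3(BJ)/def2-SVP in the gas phase that comes to 28.3 kcal/mol. The path's own profile has a barrier in electronic energy above the minimum at the reactant end of the path at B3LYP-D3(BJ)/def2-SVP in the gas phase that comes to 28.8 kcal/mol. The blind forecast of 32.0 kcal/mol for the barrier in electronic energy above the minimum at the reactant end of the path at B3LYP-D3(BJ)/def2-SVP in the gas phase was 3.2 kcal/mol too high. As for the position of the transition state, the blind forecast that the transition state would be central does not hold: judged by how far the bond changes have come at the transition state, 66% on average (under 40% early, over 60% late), the transition state is late; the per cent of the stretch says where it lies on the way, which is another measure.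

Do O4-C10 and C10-C9 change together or one after the other? O4-C10 is half changed at 26% of the stretch of the path in which the bonds change, and C10-C9 is half changed at 42% of that stretch. At the transition state, O4-C10 is further along than C10-C9. The sequence: the blind forecast that O4-C10 would change before C10-C9 along the path holds: along the path O4-C10 changes before C10-C9. The forecast that the path would run in two stages does not hold: the path has a single stage.

Now O4-C10 and C10-C9 once more: 99% into the stretch of the path in which the bonds change, the electronic energy at B3LYP-D3(BJ)/def2-SVP in the gas phase stands at 22.8 kcal/mol above the minimum at the reactant end of the path; O4-C10 is 2.50 Å long (bond order 0.07), C10-C9 is 2.74 Å long (0.04). The point at 99% of that stretch is not the path's end: its energy stands 4.5 kcal/mol above the minimum at the product end of the path. The step carries an 18.3 kcal/mol reaction energy in electronic energy between the minima at the two ends of the path at B3LYP-D3(BJ)/def2-SVP in the gas phase. With the geometries unchanged, a better level, ωB97M-V/def2-TZVP, gives this step a reaction energy of +11.2 kcal/mol.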